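I start with what is drawn. The diene is `CC(=O)O[C:1]([CH:4]=[CH2:7])=[CH2:9]`. An acetoxy group sits on C1. C9 is joined to C1, C4 is joined to C1, and C7 is joined to C4. The double bonds are C1-C9 and C4-C7. The aldehyde is `CC(=O)OC[CH:2]=[O:5]`. An acetoxymethyl group sits on C2, and C2 is double-bonded to O5. I have two diene ends and two carbonyl ends, so two pairings exist.

In one pairing, C7-C2 and C9-O5 form. Those are the para paths: `CC(=O)O[C:1]([CH:4]=[CH2:7])=[CH2:9].CC(=O)OC[CH:2]=[O:5]>>CC(=O)OC[C@H:2]1[CH2:7][CH:4]=[C:1](OC(C)=O)[CH2:9][O:5]1`. In the other pairing, C9-C2 and C7-O5 form. Those are the meta paths: `CC(=O)O[C:1]([CH:4]=[CH2:7])=[CH2:9].CC(=O)OC[CH:2]=[O:5]>>CC(=O)OC[C@H:2]1[CH2:9][C:1](OC(C)=O)=[CH:4][CH2:7][O:5]1`. Each drawn product is a ring of six atoms. In both pairings, C1-C4 rises to a double bond. C4-C7 and C1-C9 drop to single bonds, and C2-O5 drops to a single bond. Each pairing comes in an endo and an exo form, so I count four paths.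

From the structures one would expect the acetoxy group on C1 to decide the pairing. The forecaster reasoned that this oxygen would push electron density onto C9 and leave C7 comparatively poor. It reasoned that C2 would act as the electrophilic end and O5 as the nucleophilic end. The forecaster expected that joining C9 to C2 and O5 to C7 would put both meta paths below both para paths. It expected that the ester oxygens of the acetoxymethyl group would stabilise the endo transition state. The forecaster judged that endo would lie below exo within each pairing.

Energies are given in electronic energy at ωB97M-V/def2-TZVP//B3LYP-D3(BJ)/def2-SVP in the gas phase and a barrier is counted from the separated molecules, unless something else is named. The blind forecast that the barriers would rise in the order the endo meta path, the exo meta path, the endo para path and the exo para path holds: in rising order of the barrier in electronic energy above the separated molecules at ωB97M-V/def2-TZVP//B3LYP-D3(BJ)/def2-SVP in the gas phase: the endo meta path, 18.5 kcal/mol; the exo meta path, 22.6 kcal/mol; the endo para path, 23.7 kcal/mol; the exo para path, 25.5 kcal/mol.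

Now I follow each path to its transition state. The bond orders are of Wiberg's kind, in the IAO basis, at B3LYP-D3(BJ)/def2-SVP. The para pairing comes first, and I begin with endo. I read C7-C2 at 2.04 Å and C9-O5 at 2.06 Å at the transition state of the endo para path. How far have these bonds come? C7-C2 stands at 47% of its change in bond order, and C9-O5 stands at 35% of its change in bond order.

I switch to exo. I read C7-C2 at 2.04 Å and C9-O5 at 2.05 Å at the transition state of the exo para path. On to the progress of those bonds. C7-C2 stands at 48% of its change in bond order, and C9-O5 stands at 36% of its change in bond order.

Now I swap the ends, and C9 meets C2 while C7 meets O5. I take exo here. I read C9-C2 at 2.02 Å and C7-O5 at 2.06 Å at the transition state of the exo meta path. Progress again. C9-C2 stands at 48% of its change in bond order, and C7-O5 stands at 35% of its change in bond order.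

One path remains, the endo one of this pairing. I read C9-C2 at 2.01 Å and C7-O5 at 2.08 Å at the transition state of the endo meta path. Its bond orders come next. C9-C2 stands at 50% of its change in bond order, and C7-O5 stands at 34% of its change in bond order. I compare the two bonds of this saddle point directly. At the transition state of the endo meta path, C7-O5 is less advanced than C9-C2.

I step back. Every one of these saddle points holds a ring of six reacting atoms. On position along the path, the transition state is central in all four paths.

I set the two meta paths side by side. The endo meta path is favoured over the exo meta path, of the paths computed, and the barrier in electronic energy above the separated molecules at ωB97M-V/def2-TZVP//B3LYP-D3(BJ)/def2-SVP in the gas phase of the endo meta path lies 4.1 kcal/mol below that of the exo meta path. Then I cross to the other pairing within endo. The barrier in electronic energy above the separated molecules at ωB97M-V/def2-TZVP//B3LYP-D3(BJ)/def2-SVP in the gas phase of the endo para path lies 5.2 kcal/mol above that of the endo meta path. Across all four I have a range of 7.0 kcal/mol between the lowest and the highest value of the barrier in electronic energy above the separated molecules at ωB97M-V/def2-TZVP//B3LYP-D3(BJ)/def2-SVP in the gas phase in the series.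

Last I turn to the two drawn products, `CC(=O)OC[C@H]1CC=C(OC(C)=O)CO1` and `CC(=O)OC[C@H]1CC(OC(C)=O)=CCO1`. In rising order of the reaction energy in electronic energy between the separate, relaxed molecules of the two sides at ωB97M-V/def2-TZVP//B3LYP-D3(BJ)/def2-SVP in the gas phase: the endo meta path, -31.0 kcal/mol, and the exo meta path, -31.0 kcal/mol, about the same; the endo para path, -29.3 kcal/mol, and the exo para path, -29.3 kcal/mol, about the same.

Does the reaction energy go along with the barrier here?

Among the four paths, in every pair that differs in both, the lower barrier in electronic energy above the separated molecules at ωB97M-V/def2-TZVP//B3LYP-D3(BJ)/def2-SVP in the gas phase goes with the lower reaction energy between the separate, relaxed molecules of the two sides; in two further pairs the barrier differs though the reaction energy does not.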